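Where on its path does the saddle point of the step `C=C/[CH:8]=[N+:4](\C)[CH2-:6].C[C:2]#[CH:1]>>C=C[C@H:8]1[N:4](C)[CH2:6][C:2](C)=[CH:1]1` lie, and where does that place the step among the others of its class?

The groups on and next to the reacting atoms can be read straight off the drawing. In `C=C/[CH:8]=[N+:4](\C)[CH2-:6]`, C8 carries a vinyl group and one hydrogen, N4 carries a methyl group, and C6 is a methylene end with two hydrogens. In `C[C:2]#[CH:1]`, C2 carries a methyl group, and C1 is the terminal carbon of the triple bond and carries one hydrogen.

As drawn, from left to right, this step is a 1,3-dipolar cycloaddition of an azomethine ylide to an alkyne.

The three-atom unit of the step is the chain C8, N4, C6. As drawn, it has a double bond between C8 and N4, a formal plus charge on N4 and a formal minus charge on C6. The two-atom unit is the triple bond between C1 and C2.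

Two bonds form. C8-C1 forms between the carbon that bears the vinyl group and the terminal alkyne carbon. C6-C2 forms between the methylene end and the alkyne carbon that bears the methyl group. C8-N4 drops to a single bond. C1-C2, drawn as a triple bond in the reactant, is drawn as a double bond in the product. No bond breaks in this step, and every atom of both molecules stays in the product `C=C[C@H:8]1[N:4](C)[CH2:6][C:2](C)=[CH:1]1`.

That product is a ring running through C8, N4, C6, C2 and C1, and it is drawn with no formal charges. N4 now has three single bonds, to its methyl group, to C8 and to C6. C8 bears four different groups: the vinyl group, its hydrogen, N4 and C1. It is drawn as a stereocentre. C2 keeps its methyl group and is bonded to C6, and C1 keeps its hydrogen and is bonded to C8. The double bond of the vinyl group stands unchanged on both sides of the arrow, outside the ring.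

At the saddle point the reacting atoms C8, N4, C6, C2 and C1 form a ring of five atoms.

Energies are electronic, at B3LYP-D3(BJ)/def2-SVP in the gas phase, counted from the complex of the two partners; how far a bond has come means the share made of its change in Wiberg bond order between the path's two ends.

The step has a barrier of 5.8 kcal/mol and a reaction energy of -69.7 kcal/mol.

At the saddle point C8-C1 measures 2.44 Å (bond order 0.21) and C6-C2 measures 2.39 Å (bond order 0.24).

22%: so far, on the mean, the two forming bonds have come at the saddle point; over 123 steps of the class, computed alike, the median is 21%, and the middle eight tenths run from 15% to 23%: this step lies at the upper edge of that span, within a point of its end.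

Cut in two at their median reaction energy, -67.2 kcal/mol, these steps part so: the more downhill half has its saddle points at a median of 19%, the other half at 22%: in this class the bonds have come less far at the saddle points of the more downhill steps; this step is of the more downhill half.

Beside two other classes computed alike, from the most downhill on, each with its median reaction energy and the median of how far the bonds have come at its saddle points: this step's own class, 123 steps: -67.2 kcal/mol, 21%; 434 steps of the kind a 1,3-dipolar cycloaddition of an azide to an alkene: -21.0 kcal/mol, 35%; 49 steps of the kind a loss of carbon monoxide from a pyrrole-2,3-dione to an imidoylketene: +39.7 kcal/mol, 75%.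

A next step of this step's class has 6 points to allow for around the class's median: eight of ten or more of its steps keep within that; less far the more downhill that next step is. At the more reliable ωB97M-V/def2-TZVP the median reaction energy for the loss of carbon monoxide from a pyrrole-2,3-dione to an imidoylketene would be about +31 kcal/mol in place of +39.7 kcal/mol.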